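What could the forecaster see, and what was hidden from it? It saw two drawn molecules, the list of bonds that change, and nothing that a calculation had produced. Partner A is `C[CH2:1][CH2:5]N`, which bears C1, H5, C5 and H1, and partner B is `[H]/[N:3]=[N:6]/N`, which bears N3 and N6. The whole step, with its labels, is `C[CH2:1][CH2:5]N.[H]/[N:3]=[N:6]/N>>C/[CH:1]=[CH:5]/N.N[NH:6][NH2:3]`.

What do the drawings alone settle? C1 and C5 are neighbours in the carbon chain, and C5 carries the amino group. C5-H5 breaks and C1-H1 breaks. On the other molecule N6-H5 forms and N3-H1 forms. N6 bears the terminal amino group. The carbon-carbon bond C5-C1 rises to a double bond, and N6-N3 drops to a single bond. Two carbons, two hydrogens and two nitrogens are involved, so the reacting atoms close a ring of six.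

How would one get from there to a barrier? The forecaster reasoned that two strong bonds from carbon to hydrogen are given up for only one new pi bond between the carbons. It reasoned that the nitrogen side would roughly balance, so the step as a whole should cost energy. The forecaster thought that the amino group on C5 would ease the loosening of C5-H5, and that the amino group on N6 would weaken the pi bond between the nitrogens a little. It then expected a double hydrogen transfer of this ring type to carry an intrinsic barrier of its own, and it guessed the barrier by adding the cost of the reaction to that.

What look should the transition state have? The forecaster reasoned that a step that costs energy should have a late transition state. It expected the bonds from carbon to hydrogen to be stretched there, and it expected the bonds from nitrogen to hydrogen to be short already. From that it guessed a length for C5-H5 and one for N6-H5.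

What has to be known before any of this can be tested? The geometry of the saddle point, to begin with. The calculation gives lengths of 1.16 Å for N6-H5 and 1.42 Å for N3-H1 and 1.56 Å for C5-H5 and 1.29 Å for C1-H1 at the transition state. Is it a true saddle point? The calculation finds a single imaginary frequency of 1213i cm-1. Lengths alone leave open how far each bond has changed, and for that a measure is needed: bond orders are Wiberg bond orders in the IAO basis and charges are IAO charges, at B3LYP-D3(BJ)/def2-SVP. By that measure C5-H5 has covered 73% of the way to its product bond order at the transition state, and N6-H5 has covered 72% of the way to its product bond order. For the other hydrogen, C1-H1 has covered 41% of the way to its product bond order, and N3-H1 has covered 40% of the way to its product bond order. Averaged over the ring, the four forming and breaking bonds have made 57% of their change in bond order on average. Does charge move between the two molecules? In the calculation partner A has given up 0.28 e of charge at the transition state.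

How high is the climb, and counted from where? The convention comes before the number: what follows is electronic energy at M06-2X/def2-TZVP on geometries from B3LYP-D3(BJ)/def2-SVP in the gas phase wherever nothing else is named, with each barrier counted from the separated molecules. The calculation then gives a barrier of 52.9 kcal/mol in electronic energy above the separated molecules at M06-2X/def2-TZVP//B3LYP-D3(BJ)/def2-SVP in the gas phase. Across the whole step it gives a reaction energy of 15.4 kcal/mol in electronic energy between the separate, relaxed molecules of the two sides at M06-2X/def2-TZVP//B3LYP-D3(BJ)/def2-SVP in the gas phase. How far does the barrier depend on the method? The calculation shows that on this one geometry the barrier in electronic energy above the separated molecules in the gas phase comes to 42.4 kcal/mol at B3LYP-D3(BJ)/def2-SVP, 54.4 kcal/mol at ωB97M-V/def2-TZVP and 52.9 kcal/mol at M06-2X/def2-TZVP.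

Now the verdicts, item by item. On the barrier: the blind forecast of 42.0 kcal/mol for the barrier in electronic energy above the separated molecules at M06-2X/def2-TZVP//B3LYP-D3(BJ)/def2-SVP in the gas phase came out 10.9 kcal/mol too low. On the breaking bond at C5: the blind forecast of 1.45 Å for C5-H5 at the transition state came out 0.11 Å too short, which counts as a hit. On the forming bond at N6: the forecast of 1.25 Å for N6-H5 came out 0.09 Å too long, which counts as a hit. On the position of the transition state: the blind forecast that the transition state would be late does not hold: this is a central transition state.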